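Two bonds have to be made in `[CH:3]#[N+:9][CH2-:4].O=[N+]([O-])c1cccc([C:7]#[CH:5])c1>>O=[N+]([O-])c1cccc([C:7]2=[CH:5][CH2:4][N:9]=[CH:3]2)c1`: C3-C7 and C4-C5. Nothing in the drawing has to break outright. C7-C5 is a triple bond in `[CH:5]#[C:7]c1cccc([N+](=O)[O-])c1` and a double bond in `O=[N+]([O-])c1cccc([C:7]2=[CH:5][CH2:4][N:9]=[CH:3]2)c1`, and C3-N9 also goes from a triple bond to a double bond. C3, the carbon with one hydrogen, ends up on C7, the alkyne carbon that carries the benzene ring. The methylene end, C4, ends up on C5, the alkyne carbon with the hydrogen. The nitro group stays where it is on the benzene ring. The product has a five-membered ring with one nitrogen in it.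

As drawn, from left to right, this step is a 1,3-dipolar cycloaddition of a nitrile ylide to an alkyne.

Anyone planning around this step wants to know how big a hill stands between the two starting molecules and the ring. The barrier for this step is a barrier at some level, and that is worth keeping in view. The structures come from B3LYP-D3(BJ)/def2-SVP: the saddle point and the minima on both sides were optimised there, and every other level here is a single point on those structures. How high is the barrier at the geometry's own level? What do the other levels give for this saddle point? How far does each of them stand from the geometry's own number?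

Throughout, energies are given in electronic energy at B3LYP-D3(BJ)/def2-SVP in the gas phase, unless something else is named, and a barrier is counted from the separated molecules. The calculation starts with a barrier above the separated molecules, in electronic energy at B3LYP-D3(BJ)/def2-SVP in the gas phase that comes to 5.5 kcal/mol. Keeping the structures, one single point gives a barrier above the separated molecules, in electronic energy at M06-2X/6-31G(d)//B3LYP-D3(BJ)/def2-SVP in the gas phase that comes to 6.2 kcal/mol. Another single point gives a barrier above the separated molecules, in electronic energy at M06-2X/6-311+G(d,p)//B3LYP-D3(BJ)/def2-SVP in the gas phase that comes to 7.1 kcal/mol. Then comes a barrier above the separated molecules, in electronic energy at PBE0-D3(BJ)/def2-SVP//B3LYP-D3(BJ)/def2-SVP in the gas phase that comes to 4.2 kcal/mol. The remaining pair of single points gives a barrier above the separated molecules, in electronic energy at ωB97X-D/def2-SVP//B3LYP-D3(BJ)/def2-SVP in the gas phase that comes to 7.7 kcal/mol and a barrier above the separated molecules, in electronic energy at ωB97X-D/def2-TZVP//B3LYP-D3(BJ)/def2-SVP in the gas phase that comes to 9.2 kcal/mol.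

And the whole step, from the two starting molecules to the ring? The computed values begin with a reaction energy between the separate, relaxed molecules of the two sides, in electronic energy at B3LYP-D3(BJ)/def2-SVP in the gas phase that comes to -92.6 kcal/mol. Next stand a reaction energy between the separate, relaxed molecules of the two sides, in electronic energy at M06-2X/6-31G(d)//B3LYP-D3(BJ)/def2-SVP in the gas phase that comes to -99.0 kcal/mol and a reaction energy between the separate, relaxed molecules of the two sides, in electronic energy at M06-2X/6-311+G(d,p)//B3LYP-D3(BJ)/def2-SVP in the gas phase that comes to -93.0 kcal/mol. Then comes a reaction energy between the separate, relaxed molecules of the two sides, in electronic energy at PBE0-D3(BJ)/def2-SVP//B3LYP-D3(BJ)/def2-SVP in the gas phase that comes to -103.4 kcal/mol. The remaining pair is a reaction energy between the separate, relaxed molecules of the two sides, in electronic energy at ωB97X-D/def2-SVP//B3LYP-D3(BJ)/def2-SVP in the gas phase that comes to -100.2 kcal/mol and a reaction energy between the separate, relaxed molecules of the two sides, in electronic energy at ωB97X-D/def2-TZVP//B3LYP-D3(BJ)/def2-SVP in the gas phase that comes to -95.1 kcal/mol.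

Now the barriers again, each level set against the geometry's own number, in the same order. Taking them one at a time, with B3LYP-D3(BJ)/def2-SVP as the reference, M06-2X/6-31G(d)//B3LYP-D3(BJ)/def2-SVP moves the barrier, counted from the separated molecules, by no more than 0.7 kcal/mol, which counts as about the same, in electronic energy in the gas phase. Then, with B3LYP-D3(BJ)/def2-SVP as the reference, M06-2X/6-311+G(d,p)//B3LYP-D3(BJ)/def2-SVP gives a barrier, counted from the separated molecules, that is 1.6 kcal/mol higher, in electronic energy in the gas phase. On the next single point, with B3LYP-D3(BJ)/def2-SVP as the reference, PBE0-D3(BJ)/def2-SVP//B3LYP-D3(BJ)/def2-SVP gives a barrier, counted from the separated molecules, that is 1.3 kcal/mol lower, in electronic energy in the gas phase. For the pair that remains, with B3LYP-D3(BJ)/def2-SVP as the reference, ωB97X-D/def2-SVP//B3LYP-D3(BJ)/def2-SVP gives a barrier, counted from the separated molecules, that is 2.2 kcal/mol higher, in electronic energy in the gas phase, and with B3LYP-D3(BJ)/def2-SVP as the reference, ωB97X-D/def2-TZVP//B3LYP-D3(BJ)/def2-SVP gives a barrier, counted from the separated molecules, that is 3.7 kcal/mol higher, in electronic energy in the gas phase.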